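The reaction is `C[C:5]#[CH:2].CC(C)C[S:4][OH:8]>>CC(C)C[S@@:4]([C:5](C)=[CH2:2])=[O:8]`. On the left, C5 of the triple bond carries a methyl group and C2 carries one hydrogen. In the other molecule, S4 carries an isobutyl group and O8, and O8 carries H8. As drawn, two bonds form, C5-S4 and C2-H8, and one breaks, O8-H8. As drawn, from left to right, this step is a syn addition of a sulfenic acid to an alkyne over five centres, giving the vinyl sulfoxide.

How high is the barrier of this step? One saddle point can be quoted as several different numbers, all of them correct, so two further questions arise: which kind of energy is meant, and from which starting point is it counted? As a convention for what follows, energies are given in electronic energy at ωB97M-V/def2-TZVP//B3LYP-D3(BJ)/def2-SVP in the gas phase and a barrier is counted from the separated molecules, unless something else is named. On this footing, the step has a 13.8 kcal/mol barrier at ωB97M-V/def2-TZVP//B3LYP-D3(BJ)/def2-SVP in the gas phase, in electronic energy, above the separated molecules.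

The kinds of energy can now be taken in turn. Zero-point energy is the vibrational energy that a molecule retains even in its lowest vibrational state. With this term included, the step has a 12.3 kcal/mol barrier at ωB97M-V/def2-TZVP//B3LYP-D3(BJ)/def2-SVP in the gas phase, in electronic energy with zero-point energy, above the separated molecules. Enthalpy is the next kind, and here the calculation places an 11.6 kcal/mol barrier at ωB97M-V/def2-TZVP//B3LYP-D3(BJ)/def2-SVP in the gas phase, in enthalpy, above the separated molecules. What happens on passing to free energy? The step then has a 23.5 kcal/mol barrier at ωB97M-V/def2-TZVP//B3LYP-D3(BJ)/def2-SVP in the gas phase, in free energy (harmonic, 1 atm), above the separated molecules. At the level of the geometries, going from electronic energy to free energy (harmonic, 1 atm) at B3LYP-D3(BJ)/def2-SVP in the gas phase raises the barrier, counted from the separated molecules, by 9.7 kcal/mol. The standard state is a further choice, and the harmonic treatment gives a 21.6 kcal/mol barrier at ωB97M-V/def2-TZVP//B3LYP-D3(BJ)/def2-SVP in the gas phase, in free energy (harmonic, 1 M), above the separated molecules. Treating the low modes separately brings a 24.0 kcal/mol barrier at ωB97M-V/def2-TZVP//B3LYP-D3(BJ)/def2-SVP in the gas phase, in free energy (low modes after Grimme, 1 atm), above the separated molecules. Both choices applied at once give a 22.1 kcal/mol barrier at ωB97M-V/def2-TZVP//B3LYP-D3(BJ)/def2-SVP in the gas phase, in free energy (low modes after Grimme, 1 M), above the separated molecules.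

Now the starting point. From where else can the count begin? A second zero brings a 19.9 kcal/mol barrier at ωB97M-V/def2-TZVP//B3LYP-D3(BJ)/def2-SVP in the gas phase, in electronic energy, above the complex of the two partners. The same starting point in free energy yields a 20.0 kcal/mol barrier at ωB97M-V/def2-TZVP//B3LYP-D3(BJ)/def2-SVP in the gas phase, in free energy (harmonic, 1 atm), above the complex of the two partners. With the low modes treated separately, the step shows a 19.1 kcal/mol barrier at ωB97M-V/def2-TZVP//B3LYP-D3(BJ)/def2-SVP in the gas phase, in free energy (low modes after Grimme, 1 atm), above the complex of the two partners. How far apart do the two zeros lie? Counted from the complex of the two partners the barrier in electronic energy at B3LYP-D3(BJ)/def2-SVP in the gas phase is 8.7 kcal/mol higher than counted from the separated molecules. The depth of the complex is no sharp number here: in a double-zeta basis close partners borrow each other's basis functions, and that lowers both the complex and the transition state by a few kcal/mol against the separated molecules.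

Where does the step lead? The path ends at the vinyl sulfoxide `C=C(C)[S@@](=O)CC(C)C`. The path has a reaction energy of -16.8 kcal/mol at B3LYP-D3(BJ)/def2-SVP in the gas phase, in electronic energy, between the minima at the two ends of the path. The step has a reaction energy of -23.8 kcal/mol at ωB97M-V/def2-TZVP//B3LYP-D3(BJ)/def2-SVP in the gas phase, in electronic energy, between the minima at the two ends of the path.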